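Take the drawing: `C1([C@@H](N(CC=C)C(=O)N(CC=C)[C@H]1Cc1ccccc1)Cc1ccccc1)[OH:2].C1CN(c2cc[n+:8]([C:7](C(C)C)=O)cc2)CC1.CC(C(=O)[O-:9])C>>O=[C:7](C(C)C)[O:2]C1[C@@H](N(CC=C)C(=O)N(CC=C)[C@H]1Cc1ccccc1)Cc1ccccc1.CC(C(=O)[OH:9])C.C1N(c2cc[n:8]cc2)CCC1`. In the substrate, O2 sits on a ring carbon, and both ring carbons next to that one carry a benzyl group. The ring of the substrate has six atoms: two nitrogens, each with an allyl group, a carbonyl carbon between them, and three other carbons. In the isobutyryl pyrrolidinopyridinium, C7 is a carbonyl carbon that carries an isopropyl group and is bonded to N8, the positively charged nitrogen of a pyridine ring. A pyrrolidine ring stands on the ring carbon across from N8. The isobutyrate brings O9, an oxygen with a negative formal charge.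

In kind, the step is an acyl transfer from an acyl pyridinium ion to an alcohol, with a carboxylate taking the proton.

O2-C7 and H2-O9 form; C7-N8 and O2-H2 break. So the alcohol oxygen has to meet the carbonyl carbon, and its proton has to reach the carboxylate. How long are these bonds at the transition state? How large is the barrier, and where does the step finish?

Take the proton on O2 to begin with: the calculation finds O2-H2 of length 1.01 Å at the reactant end of the path and an O2-H2 distance of 1.42 Å at the saddle. For the proton's new partner, O9, the optimised structures have an H2-O9 distance of 1.07 Å at the transition state and an H2-O9 distance of 0.98 Å at the path's end. Now the carbonyl carbon. Toward the alcohol oxygen, C7 shows O2-C7 at 1.99 Å in the transition structure and an O2-C7 distance of 1.38 Å at the product end. On the pyridine side of C7, the computed structures give a C7-N8 separation of 1.46 Å at the reactant end and a C7-N8 distance of 1.51 Å in the transition structure.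

Lengths are one view of this picture, and there is a second one: the Wiberg bond orders stem from GFN2-xTB. How strong is each of these bonds in that structure? Around C7 the calculation returns a bond order of 0.33 for O2-C7 in the transition state and a bond order of 0.85 for C7-N8. Around H2 the same structure has a bond order of 0.19 for O2-H2 and a bond order of 0.63 for H2-O9.

Now the energy: barriers count from the minimum on the reactant side, in gas-phase electronic energy; at the start of the path the molecules form a single complex. The neural network potential OrbMol v2 supplied both energies and geometries. The potential imitates ωB97M-V/def2-TZVPD. A small network taught on like steps at the potential's target DFT level adjusted the electronic energies and left the geometries unchanged. The climb comes out as an 8.8 kcal/mol barrier. For where the step finishes, the computation returns a -15.7 kcal/mol reaction energy, from the first minimum to the last, the products lying together as one complex. The barrier is counted from one conformer and arrangement of the partners, and a lower one may exist. Zero-point energy is left out of the electronic energies, while a hydrogen moves in this step. At the end of this path the pyridine has left the carbon; a shallow tetrahedral adduct on the way is not ruled out at the reference level.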